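`C1C[N+:1]([O-:3])=[CH:5]C1.COC[C:8]#[N:2]>>COC[C:8]1=[N:2][C@H:5]2CCC[N:1]2[O:3]1`

`C1C[N+:1]([O-:3])=[CH:5]C1.FC(F)(F)[C:8]#[N:2]>>FC(F)(F)[C:8]1=[N:2][C@@H:5]2CCC[N:1]2[O:3]1`

The pair shown is made of two reactions of a single class: from left to right as drawn, a 1,3-dipolar cycloaddition of a nitrone to a cyano group each time.

The methoxymethyl member and the trifluoromethyl member share one left-hand partner: a ring of five atoms, made up of N1, C5 and three methylene groups, in which N1 carries a positive charge, a double bond to C5 and the negatively charged O3. The second left-hand partner in each member holds a cyano group, with C8 triple-bonded to N2. On the right-hand side of each reaction stands one neutral molecule with two fused rings: the original ring and a new ring of five atoms, O3, N1, C5, N2 and C8, which shares the C5-N1 bond with it. The new bonds are C5-N2 and O3-C8. C5-N1 drops to a single bond. N2-C8, triple on the left-hand side, is double on the right-hand side. No bond is gone altogether; the formal charges on N1 and O3 are gone. The one group that is changed stands on C8: in the methoxymethyl member a methylene carbon bearing a methoxy group, in the trifluoromethyl member a carbon bearing three fluorine atoms. On the left-hand side this group is bonded to C8 of the cyano group. On the right-hand side it is bonded to the same atom, now a ring atom joined to O3 and N2, so in both members it sits on an atom whose bonds change.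

The four reaction energies are electronic energies, computed at B3LYP-D3(BJ)/def2-SVP; two reaction energies within 1.0 kcal/mol of each other are too close to call; otherwise the more negative one is named as the lower; structures are not part of the comparison: reactants and products are the gas-phase ones in both media; for both members the reaction energy is taken between the separate, relaxed molecules of the two sides, right-hand side less left-hand side.

The reaction energies in the gas phase are -28.1 kcal/mol (the methoxymethyl member) and -33.5 kcal/mol (the trifluoromethyl member); the difference comes to 5.4 kcal/mol, and the lower value belongs to the trifluoromethyl member.

Taken in a conductor-like polarizable continuum model of toluene, the reaction energy is -24.8 kcal/mol in the methoxymethyl member's case and -31.4 kcal/mol in the trifluoromethyl member's: a difference of 6.6 kcal/mol, and the trifluoromethyl member lies lower.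

Run the trifluoromethyl member's reaction forwards and the methoxymethyl member's backwards, on paper: the energy of that exchange is the trifluoromethyl member's reaction energy less the methoxymethyl member's.

On going from the gas phase to the conductor-like model of toluene the reaction energy of the methoxymethyl member shifts by +3.3 kcal/mol, the one of the trifluoromethyl member by +2.1 kcal/mol; the difference was -5.4 kcal/mol and becomes -6.6 kcal/mol: a change of 1.2 kcal/mol.

In this class, where 48 pairs of 43 reactions are counted, a reaction energy shifts by 2.7 kcal/mol in the median, a difference by 0.4 kcal/mol (sizes only); eight in ten differences change by 1.5 kcal/mol at most; for the 27 pairs that can be ranked in the gas phase, the ranking in the conductor-like model of toluene is the same in 25, reversed in none and too close to call in 2; this pair is part of that count.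

On a further pair from this class, carry the difference in the gas phase over unchanged; eight times out of ten the difference in the conductor-like model of toluene lies within 1.5 kcal/mol of that; in 25 of the 27 ranked pairs the lower member stays the same; for a single reaction energy the median shift is 2.7 kcal/mol, two times the difference's 0.4 kcal/mol or more; the 1.5 kcal/mol reflects how the differences scatter, not how accurate the continuum model is.

Carried over unchanged, this pair's difference would be off by 1.2 kcal/mol, within the 1.5 kcal/mol allowed; the trifluoromethyl member stays the lower member, in the gas phase and in the conductor-like model of toluene.

How often such an estimate holds was counted on some computed cases of the class; for further cases it may hold less often.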